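Let us begin with what the forecaster could see: the structures, the bonds that change, the level and the medium, and no number of the calculation. On the board we draw `O=[C:2]=[CH2:1].c1csc([C:4]#[CH:3])c1>>O=[C:2]1[CH2:1][CH:3]=[C:4]1c1cccs1`. The step drawn here, read from left to right, is a [2+2] cycloaddition of a ketene with an alkyne to a cyclobutenone. Partner A is `[CH2:1]=[C:2]=O`, which bears C1 and C2, and partner B is `[CH:3]#[C:4]c1cccs1`, which bears C3 and C4.

We read the drawing slowly. C1 is the methylene end of the ketene and C2 is its carbonyl carbon. C3 is the terminal alkyne carbon, and C4 is the alkyne carbon that carries the thiophene ring. Two bonds form, C1-C3 and C2-C4, so these four carbons close a four-membered ring. C1-C2 drops to a single bond, and C4-C3 drops to a double bond.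

The forecaster reasoned that the ketene should react through C2, since the carbonyl oxygen would pull electron density from that carbon. It reasoned that C1 would engage only late. The forecaster pictured C4 reaching toward C2 while C3 would stay away from C1. The second bond should close only after the first had largely formed. The forecaster thought the thiophene ring on C4 would help the barrier, but it judged that help to be partial, since the positive character should gather on C3. The forecaster guessed a figure for the barrier from this balance. The forecaster concluded that C2-C4 should be short at the transition state, and it expected C1-C3 to stay long. The forecaster judged the transition state central overall, because one bond should be advanced and the other just begun.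

Now we turn to the calculation and take the geometry. The optimised structure has C2-C4 measuring 1.74 Å at the transition state. The forecast of 2.00 Å for C2-C4 was 0.26 Å too long. The partner bond on the board is next, and here the calculation has C1-C3 measuring 2.47 Å. The forecast of 2.75 Å for C1-C3 was 0.28 Å too long. For scale we look along the path to C2-C4 measuring 1.50 Å at the product end of the path and C1-C3 measuring 1.53 Å.

How far have the electrons moved into these bonds? The bond orders are of Wiberg's kind, in the IAO basis and the charges are IAO charges, at B3LYP-D3(BJ)/def2-SVP. The saddle geometry carries a bond order of 0.57 for C2-C4 at the transition state and a bond order of 0.29 for C1-C3. The multiple bonds of the two partners carry a bond order of 1.44 for C1-C2 and a bond order of 2.12 for C4-C3. Measured against the whole path, C2-C4 stands at 57% of its change in bond order, while C1-C3 stands at 28% of its change in bond order. On average the two forming bonds stand at 43% of their change in bond order. The blind forecast that the transition state would be central holds: the saddle point is central. Along the path the bonds change in one stage, and along the path C1-C3 lags behind C2-C4.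

Next we ask what passes between the partners. On the charge, partner B has given up 0.19 e of charge at the transition state, and partner A has taken up 0.19 e of charge at the transition state. The frontier orbitals offer two pairings to compare. The gap from the HOMO of partner B to the LUMO of partner A at B3LYP-D3(BJ)/def2-SVP, 5.1 eV, is smaller than the gap from the HOMO of partner A to the LUMO of partner B at B3LYP-D3(BJ)/def2-SVP, 5.5 eV.

That brings us to the energies. Energies are given in electronic energy at ωB97X-D/def2-SVP//B3LYP-D3(BJ)/def2-SVP in the gas phase, unless something else is named, and a barrier is counted from the complex of the two partners. Each partner pays for its new shape. Partner A needs 28.5 kcal/mol of electronic energy to distort partner A into its transition-state shape at B3LYP-D3(BJ)/def2-SVP in the gas phase. Partner B needs 10.0 kcal/mol of electronic energy to distort partner B into its transition-state shape at B3LYP-D3(BJ)/def2-SVP in the gas phase. Opposite these costs we write an electronic interaction energy of -12.8 kcal/mol between the two distorted partners at the transition state at B3LYP-D3(BJ)/def2-SVP in the gas phase. The far end of the step sits at a reaction energy of -44.7 kcal/mol in electronic energy between the minima at the two ends of the path at ωB97X-D/def2-SVP//B3LYP-D3(BJ)/def2-SVP in the gas phase. Beside it on the board goes a 25.6 kcal/mol barrier in electronic energy above the separated molecules at B3LYP-D3(BJ)/def2-SVP in the gas phase. The barrier we came for is a 33.1 kcal/mol barrier in electronic energy above the complex of the two partners at ωB97X-D/def2-SVP//B3LYP-D3(BJ)/def2-SVP in the gas phase. The blind forecast of 26.0 kcal/mol for the barrier in electronic energy above the complex of the two partners at ωB97X-D/def2-SVP//B3LYP-D3(BJ)/def2-SVP in the gas phase was 7.1 kcal/mol too low. With the geometries unchanged, a better level, ωB97M-V/def2-TZVP, gives this step a reaction energy of -36.7 kcal/mol. ωB97M-V/def2-TZVP also gives this step a barrier of 34.7 kcal/mol above the complex of the two partners, though it may overshoot there.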